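`CC(=O)O/[CH:2]=[CH:5]/[CH:7]=[CH2:6].NC(=O)[CH:4]=[CH2:8]`

What happens to the barrier when the group on C2 of the diene changes from acetoxy to trifluoromethyl?

Let us start with what the drawings show. The partner is the same in both reactions, the amide `[CH2:8]=[CH:4]C(N)=O`, whose C4 carries the amide group and whose C8 is a methylene end. The two dienes are `[CH2:6]=[CH:7]/[CH:5]=[CH:2]/OC(C)=O` for the acetoxy member and `[CH2:6]=[CH:7]/[CH:5]=[CH:2]/C(F)(F)F` for the trifluoromethyl member. Each has its varied group on C2: the acetoxy group is attached through an oxygen, the trifluoromethyl group through a carbon. C2 is joined to C5, C5 to C7, and C7 to the methylene end C6. Two bonds form, C2-C4 and C6-C8, so a ring of six atoms closes. In that ring C7-C5 rises to a double bond, while C5-C2, C6-C7 and C8-C4 drop to single bonds. The varied group therefore stands directly on an atom that gains a bond.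

The forecaster reasoned that a lone pair of the ester oxygen would raise the filled pi level of the diene and strengthen its interaction with the empty pi level of the amide partner. The forecaster expected the trifluoromethyl group to lower that filled level and widen the gap to the empty one. It also thought that this group would add mild repulsion beside the forming C2-C4 bond. The electronic effect was expected to be the main contribution. The forecaster concluded that the acetoxy member should have the lower barrier, and it guessed a size for the gap.

What follows is electronic energy at ωB97M-V/def2-TZVP on geometries from B3LYP-D3(BJ)/def2-SVP in the gas phase wherever nothing else is named, with each barrier counted from the separated molecules. The blind forecast that the acetoxy member would have the lower barrier holds: the barrier in electronic energy above the separated molecules at ωB97M-V/def2-TZVP//B3LYP-D3(BJ)/def2-SVP in the gas phase for the trifluoromethyl member, 15.7 kcal/mol, is higher than that for the acetoxy member, 14.0 kcal/mol. In the calculation, the barrier in electronic energy above the separated molecules at ωB97M-V/def2-TZVP//B3LYP-D3(BJ)/def2-SVP in the gas phase of the acetoxy member lies 1.7 kcal/mol below that of the trifluoromethyl member. On the size of the gap, the blind forecast of 4.0 kcal/mol for the gap by which the acetoxy member would lie below the other, both barriers taken in electronic energy above the separated molecules at ωB97M-V/def2-TZVP//B3LYP-D3(BJ)/def2-SVP in the gas phase, came out 2.3 kcal/mol too large.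

Now to the transition states. The varied group stands on C2, so the bond to ask about is C2-C4, and then C6-C8, where the two methylene ends meet. Bond orders are Wiberg bond orders in the IAO basis, at B3LYP-D3(BJ)/def2-SVP. Set side by side, the two members are about the same in the mean share of their change in bond order that the two forming bonds have made, the share of its change in bond order that C6-C8 has made and the share of its change in bond order that C2-C4 has made, all at the transition state. Along the path, the transition state is early in both members. Within the acetoxy member, at the transition state of the acetoxy member, C2-C4 is less advanced than C6-C8.

How evenly do the two forming bonds change? The synchronicity at the transition state of the trifluoromethyl member, 0.78, is larger than that at the transition state of the acetoxy member, 0.71.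

And where does the step end? The reaction energy in electronic energy between the separate, relaxed molecules of the two sides at ωB97M-V/def2-TZVP//B3LYP-D3(BJ)/def2-SVP in the gas phase for the trifluoromethyl member, -45.7 kcal/mol, is higher than that for the acetoxy member, -46.9 kcal/mol.

Finally, the barrier in electronic energy above the separated molecules at B3LYP-D3(BJ)/def2-SVP in the gas phase for the trifluoromethyl member, 7.4 kcal/mol, and that for the acetoxy member, 6.4 kcal/mol, are about the same.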